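At the reacting atoms of `O=C1CC[N+:1](=[CH2:8])[N-:4]1.Brc1ccc([C:9]#[CH:2])cc1>>O=C1CC[N:1]2[CH2:8][CH:2]=[C:9](c3ccc(Br)cc3)[N:4]12`, the drawing places a ring carbonyl group directly on N4, a ring methylene group on N1, two hydrogens on C8, one hydrogen on C2 and a para-bromophenyl group on C9.

As drawn, from left to right, this step is a 1,3-dipolar cycloaddition of an azomethine imine to an alkyne.

The first reactant, `[CH2:8]=[N+:1]1CCC(=O)[N-:4]1`, is a five-membered ring of two adjacent nitrogen atoms and three carbons. Its further carbon, C8, stands outside the ring and is double-bonded to N1, which carries the positive formal charge, while N4 carries the negative one. The second reactant, `[CH:2]#[C:9]c1ccc(Br)cc1`, is a terminal alkyne, with C2 and C9 joined by the triple bond. On the right stands one molecule, `O=C1CCN2CC=C(c3ccc(Br)cc3)N12`, made of two five-membered rings that share a pair of adjacent nitrogen atoms.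

Two bonds form: C8-C2 joins the exocyclic carbon to the alkyne end, and N4-C9 joins the negatively charged nitrogen to the aryl-bearing alkyne carbon. C8-N1 drops to a single bond, and C2-C9 drops to a double bond. The new ring runs from N1 through C8, C2, C9 and N4 and back to N1. The product carries no formal charges. C8 is now a methylene group between N1 and C2, and N4 is bonded to three neighbours: N1, the carbonyl carbon and C9. The new double bond has a hydrogen at C2, and at C9 it has an aryl group and a nitrogen.

Reaction energies are differences between the separate, relaxed molecules of the two sides; electronic energies in the gas phase are used throughout; the geometries come from B3LYP-D3(BJ)/def2-SVP and stay the same at both levels. This step's reaction energy reads -60.1 kcal/mol at B3LYP-D3(BJ)/def2-SVP and -50.4 kcal/mol at B3LYP-D3(BJ)/def2-TZVP: the reaction energy shifts by +9.7 kcal/mol. Over 448 counted steps of this class, the shift has its median at +9.2 kcal/mol; +8.2 kcal/mol to +10.2 kcal/mol holds eight of ten; this step is among those counted and lies inside that span. On a further step of the class, the reaction energy at B3LYP-D3(BJ)/def2-TZVP is estimated as the one at B3LYP-D3(BJ)/def2-SVP plus 9.2 kcal/mol, with a margin of 1.0 kcal/mol, that span's farthest reach from its median; the margin is on the shift between the two levels alone, not on how accurate either level is. Worked on this step, -60.1 kcal/mol plus 9.2 kcal/mol makes -50.9 kcal/mol; at B3LYP-D3(BJ)/def2-TZVP the calculation gives -50.4 kcal/mol, 0.5 kcal/mol away, inside the margin; the rule aside, 9.7 kcal/mol separates the value at B3LYP-D3(BJ)/def2-SVP from the value at B3LYP-D3(BJ)/def2-TZVP.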